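`C[C:9](=O)[O:6]/[C:8](C)=[CH:4]\[C:2](c1ccoc1)=[O:1]>>C[C:9](=O)[O:1]/[C:2](c1ccoc1)=[CH:4]\[C:8](C)=[O:6]`

`C[C:9](=O)[O:6]/[C:8](C)=[CH:4]\[C:2](C(F)F)=[O:1]>>C[C:9](=O)[O:1]/[C:2](C(F)F)=[CH:4]\[C:8](C)=[O:6]`

The two reactions drawn here belong to one class: read from left to right, each is a 1,5-shift of an acyl group between the two oxygens of an enol ester of a 1,3-dicarbonyl compound.

The single change between the two structures is the group on C2: a 3-furyl ring in the 3-furyl member, a difluoromethyl group in the difluoromethyl member. Everything else is drawn alike. Each starting material is a ketone at C2, with O1 as its carbonyl oxygen. C2 is joined to C4, and C4 and C8 share a carbon-carbon double bond. C8 carries a methyl group and O6, and O6 carries an acetyl group through its carbonyl carbon, C9. In both reactions the acetyl group changes oxygens: O1-C9 forms and O6-C9 breaks. Along the chain between the two oxygens, C2-C4 rises to a double bond, C8-O6 rises to a double bond, O1-C2 drops to a single bond, and C4-C8 drops to a single bond. The changed group stays on C2. C2 keeps its three neighbours, and it stands directly next to O1, the oxygen that takes up C9. Each product is again an enol ester: the acetyl group sits on O1, C2 carries O1, the changed group and a double bond to C4, and C8 is the carbonyl carbon of a methyl ketone, with O6 as its oxygen.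

The kind of energy and the medium stay the same throughout: electronic energy, in the gas phase; the energies at both levels rest on the geometries optimised at B3LYP-D3(BJ)/def2-SVP; the two barriers have the same kind of zero: the reactant at its lowest located minimum; no lower barrier is named where the two lie within 1.0 kcal/mol.

At M06-2X/def2-TZVP the barrier is 16.2 kcal/mol for the 3-furyl member and 17.5 kcal/mol for the difluoromethyl member; the 3-furyl member's is the lower by 1.3 kcal/mol.

The 3-furyl member comes to a barrier of 14.1 kcal/mol at ωB97M-V/def2-TZVP, the difluoromethyl member to one of 15.5 kcal/mol; between the two lies a gap of 1.4 kcal/mol, the 3-furyl member being the lower.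

The change from M06-2X/def2-TZVP to ωB97M-V/def2-TZVP moves the 3-furyl member's barrier by -2.1 kcal/mol and the difluoromethyl member's by -2.0 kcal/mol; with its sign, as the difluoromethyl member's barrier less the 3-furyl member's, the gap reads +1.3 kcal/mol and then +1.4 kcal/mol: a move of 0.1 kcal/mol.

With 311 pairs of 235 reactions of this class counted, a single barrier moves by a median of 2.3 kcal/mol, the gap of a pair by a median of 0.2 kcal/mol, signs left aside; eight of ten gaps stay within 0.4 kcal/mol; 170 of the pairs have a gap that is called at M06-2X/def2-TZVP: at ωB97M-V/def2-TZVP the order is kept in 158 of these, turned round in none and too close to call in 12; this pair is one of those counted.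

Where a further pair of the class comes in, the gap at M06-2X/def2-TZVP carries over to ωB97M-V/def2-TZVP as it is, within 0.4 kcal/mol in eight cases of ten; the barriers themselves move at least twice as far: 2.3 kcal/mol in the median against 0.2 kcal/mol; the 0.4 kcal/mol comes from the spread of the gaps' moves and says nothing of the error of either level.

The gap of this pair moves by 0.1 kcal/mol, which lies within the 0.4 kcal/mol that covers eight cases of ten; and the order stands: the lower barrier is the 3-furyl member's at M06-2X/def2-TZVP and at ωB97M-V/def2-TZVP.

How often such an estimate holds was counted on some computed cases of the class; for further cases it may hold less often.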